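What does "the barrier" of the step `[CH:4]#[N+:6][CH2-:3].CC(C)OC[C:1]#[CH:9]>>CC(C)OC[C:1]1=[CH:9][CH2:3][N:6]=[CH:4]1` mean, and which numbers can be quoted for it?

Start with the structures as drawn. In the first molecule, `[CH:4]#[N+:6][CH2-:3]`, C4 carries one hydrogen and a triple bond to the positively charged N6, and N6 is joined to C3, a methylene end with the negative charge. In the second molecule, `[CH:9]#[C:1]COC(C)C`, C9 is the alkyne end with one hydrogen, and C1 carries a methylene group that leads through an ether oxygen to an isopropyl group. Two bonds form, C4-C1 and C3-C9. C1-C9 and C4-N6 are each drawn triple on the left and double on the right. The product `CC(C)OCC1=CCN=C1` holds a five-membered ring with one nitrogen, and the ether side chain stands on that ring.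

The step drawn here, read from left to right, is a 1,3-dipolar cycloaddition of a nitrile ylide to an alkyne.

How high is the saddle point of this step? From which starting point is that height counted, and how far does the number move from one level to another?

Unless something else is named, an energy here is an electronic energy at ωB97M-V/def2-TZVP on geometries from B3LYP-D3(BJ)/def2-SVP in the gas phase, and a barrier is counted from the separated molecules. The calculation finds a 6.9 kcal/mol barrier in electronic energy above the separated molecules at ωB97M-V/def2-TZVP//B3LYP-D3(BJ)/def2-SVP in the gas phase.

The two molecules also meet in a complex, the minimum at the reactant end of the path, and that minimum is a starting point of its own. Taken from this minimum, the same saddle point carries a 9.8 kcal/mol barrier in electronic energy above the complex of the two partners at ωB97M-V/def2-TZVP//B3LYP-D3(BJ)/def2-SVP in the gas phase. How far apart do the two zeros lie on the level of the geometries? Counted from the complex of the two partners the barrier in electronic energy at B3LYP-D3(BJ)/def2-SVP in the gas phase is 3.5 kcal/mol higher than counted from the separated molecules. The depth of the complex is no sharp number here: in a double-zeta basis close partners borrow each other's basis functions, and that lowers both the complex and the transition state by a few kcal/mol against the separated molecules.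

Now keep the geometries and change the level. What does each one give for the count from the separated molecules? On the geometries optimised at B3LYP-D3(BJ)/def2-SVP, the saddle point's and those of the minima on both sides, the barrier in electronic energy above the separated molecules in the gas phase comes to 4.7 kcal/mol at B3LYP-D3(BJ)/def2-SVP, 4.8 kcal/mol at M06-2X/6-31G(d), 7.4 kcal/mol at ωB97X-D/6-311+G(d,p) and 6.9 kcal/mol at ωB97M-V/def2-TZVP. Set against the level of the geometries, going from B3LYP-D3(BJ)/def2-SVP to M06-2X/6-31G(d)//B3LYP-D3(BJ)/def2-SVP, in electronic energy in the gas phase, moves the barrier, counted from the separated molecules, by 0.1 kcal/mol, which counts as about the same. For the second comparison, going from B3LYP-D3(BJ)/def2-SVP to ωB97X-D/6-311+G(d,p)//B3LYP-D3(BJ)/def2-SVP, in electronic energy in the gas phase, raises the barrier, counted from the separated molecules, by 2.7 kcal/mol.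

Where does the step lead? The path ends with a reaction energy of -89.9 kcal/mol in electronic energy between the minima at the two ends of the path at B3LYP-D3(BJ)/def2-SVP in the gas phase. The ring closes with a reaction energy of -92.9 kcal/mol in electronic energy between the minima at the two ends of the path at ωB97M-V/def2-TZVP//B3LYP-D3(BJ)/def2-SVP in the gas phase.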